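Question: in `O=[C:6]=[CH:2]F.C1[CH:4]=[CH:7]1>>O=[C:6]1[C@H:2](F)[C@H:7]2C[C@@H:4]12`, which bonds change between the labelled atoms, and what barrier does the step have?

Fluorine and hydrogen sit on C2 of the ketene, and its neighbour C6 carries the oxygen by a double bond. The partner is cyclopropene: C4 and C7 are joined by a double bond, each carries one hydrogen, and a methylene carbon links them. The step drawn here, read from left to right, is a [2+2] cycloaddition of a ketene with an alkene to a cyclobutanone. The new bond C2-C7 forms between the fluorine-bearing carbon and one alkene carbon, and the new bond C6-C4 forms between the carbonyl carbon and the other. C2-C6 drops to a single bond, and C4-C7 drops to a single bond. The four-membered ring of the product runs through C6, C2, C7 and C4, and it shares C4-C7 with the three-membered ring. C2, C7 and C4 are drawn as stereocentres in the product, each bearing one hydrogen.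

A solvent model enters by single points alone, on the geometries optimised in the gas phase; one level serves throughout, B3LYP-D3(BJ)/def2-SVP, and the energies are electronic; every barrier is taken from the separated molecules. This step has a barrier of 4.7 kcal/mol in the gas phase and one of 3.6 kcal/mol in a conductor-like polarizable continuum model of toluene; that makes a shift of -1.1 kcal/mol. Taking the 79 counted steps of the class together, the shift of the barrier has -1.7 kcal/mol as its median and -3.1 kcal/mol to -0.9 kcal/mol as the span of eight in ten; this step is one of the counted; it lies within that span. For a further step that belongs to this class, to get the barrier in the conductor-like model of toluene, take 1.7 kcal/mol off the one in the gas phase, plus or minus 1.4 kcal/mol, the span's greatest distance from the median; what the margin covers is the shift's spread among the counted steps, not a model's error; at 1.4 kcal/mol the margin is over half of the median's 1.7 kcal/mol: the rule says which way the barrier shifts rather than how far. For the step at hand, 4.7 kcal/mol less 1.7 kcal/mol gives 3.0 kcal/mol; the calculation in the conductor-like model of toluene gives 3.6 kcal/mol; the two lie 0.6 kcal/mol apart, inside the margin; the barrier in the gas phase, left as it is, lies 1.1 kcal/mol from the value computed in the conductor-like model of toluene.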